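`CN(C)C(N)[C:7](N)=[O:1].[H][H]`

Two bonds to make, C7-Ha and O1-Hb, and one to break, Hb-Ha: that is the task in `CN(C)C(N)[C:7](N)=[O:1].[H][H]>>CN(C)C(N)[CH:7](N)[OH:1]`. The class of this step gathers steps that start from two molecules, drawn from a public data set and recomputed alike, in each of which, as here, a carbon-hydrogen bond forms, a hydrogen-oxygen bond forms, a hydrogen-hydrogen bond breaks and a carbon-oxygen double bond becomes a single bond. For the class it counts which bonds change and which of them share an atom, nothing else in the molecules; no member has more than 9 non-hydrogen atoms.

What does each molecule bring to the step? The first is a primary amide. C7 is its carbonyl carbon, and it carries O1, an amino group and one neighbouring carbon, with no hydrogen on it. That neighbouring carbon holds a primary amino group, a dimethylamino group and one hydrogen. The second molecule is molecular hydrogen, two atoms, Ha and Hb, joined by the bond that breaks.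

How do the reacting atoms meet? Both hydrogens of the one molecule go to the two neighbouring atoms of the carbonyl group, Ha to C7 and Hb to O1. At the saddle point the reacting atoms C7, O1, Hb and Ha form a ring of four atoms.

What is new in the product? C7-O1 drops to a single bond, and O1 now bears Hb as a hydroxyl group. C7 now has four single bonds: to Ha, to O1, to its amino nitrogen and to the neighbouring carbon.

The geometries come from B3LYP-D3(BJ)/def2-SVP; the barriers, electronic energies in the gas phase, count from the separated molecules. This step's barrier is 70.0 kcal/mol at B3LYP-D3(BJ)/def2-SVP and 71.6 kcal/mol at ωB97M-V/def2-TZVP: it moves by +1.6 kcal/mol. The class's own record, 44 steps computed alike: a median move of +2.1 kcal/mol, eight of ten from +0.9 kcal/mol to +3.1 kcal/mol: this step lies inside that span. For a next step of this class computed alike, add the class's median to its barrier at B3LYP-D3(BJ)/def2-SVP and allow 1.2 kcal/mol either way for the barrier at ωB97M-V/def2-TZVP: of the steps counted, eight of ten or more bear that out. This step's own barriers, 70.0 kcal/mol at B3LYP-D3(BJ)/def2-SVP and 71.6 kcal/mol at ωB97M-V/def2-TZVP, differ by 1.6 kcal/mol; the sum with the median, 72.1 kcal/mol, is 0.5 kcal/mol off, within the allowance. This step is one of the 44 steps counted.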